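The bonds to make and break stand on the board in `C[C:5]1(C)[O:1][CH:3]=[C:9]1c1cccc(C(F)(F)F)c1>>C[C:5](C)=[C:9](c1cccc(C(F)(F)F)c1)[CH:3]=[O:1]`. O1-C5 breaks. O1-C3 rises to a double bond, C9-C5 rises to a double bond, and C3-C9 drops to a single bond. The reactant is a four-membered ring with one oxygen in it. Going round that ring we meet O1, C3, C9 and C5, with two methyl groups on C5 and a hydrogen on C3. The ring opens, and we are left with an open chain that holds an aldehyde group at C3 and a carbon-carbon double bond between C9 and C5.

Now the one change. The drawing on the board carries a 3-(trifluoromethyl)phenyl group on C9, and the partner we set beside it, `CCC(=O)[C:9]1=[CH:3][O:1][C:5]1(C)C`, carries a propanoyl group on the same atom. Everything else in the two drawings is alike. Where does that put the change? The varied group sits on C9, an atom that carries two of our bonds, C3-C9 and C9-C5. C9 is bonded to C5, one end of O1-C5. The other end, O1, has no bond to C9.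

We have three questions, then. How high is the barrier for each member? Where along the path does each transition state sit? And what charge do we find at each end of O1-C5?

Before we write down an energy, let us read every energy as electronic energy at ωB97M-V/def2-TZVP on geometries from B3LYP-D3(BJ)/def2-SVP in the gas phase unless the sentence names something else, and every barrier as measured from the reactant at its lowest located minimum. In the calculation, going from the propanoyl member to the 3-(trifluoromethyl)phenyl member raises the barrier in electronic energy above the reactant at its lowest located minimum at ωB97M-V/def2-TZVP//B3LYP-D3(BJ)/def2-SVP in the gas phase by 4.5 kcal/mol, from 23.5 kcal/mol to 28.0 kcal/mol.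

Now to the saddle points themselves. For what comes next, by bond order is meant the Wiberg bond order in the IAO basis, by charge the IAO charge, at B3LYP-D3(BJ)/def2-SVP. On where each one sits along the path, the transition state of the 3-(trifluoromethyl)phenyl member is central, and the transition state of the propanoyl member is late.

We take O1-C5 one end at a time, beginning with the atom bonded to C9. At C5, the charge on C5 at the transition state of the propanoyl member, 0.31 e, is more positive than that at the transition state of the 3-(trifluoromethyl)phenyl member, 0.27 e. Then we cross to the oxygen end of the same bond. At O1, the charge on O1 at the transition state of the propanoyl member, -0.45 e, and that at the transition state of the 3-(trifluoromethyl)phenyl member, -0.45 e, are about the same.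

Where does each step end? Both paths arrive at an open chain with an aldehyde group at C3. Between the two members, the reaction energy in electronic energy between the reactant and the product, each at its lowest located minimum at ωB97M-V/def2-TZVP//B3LYP-D3(BJ)/def2-SVP in the gas phase for the propanoyl member, -12.9 kcal/mol, is higher than that for the 3-(trifluoromethyl)phenyl member, -16.3 kcal/mol.

Which charge on C5 goes with the lower barrier in this pair?

In this pair the lower barrier in electronic energy above the reactant at its lowest located minimum at ωB97M-V/def2-TZVP//B3LYP-D3(BJ)/def2-SVP in the gas phase goes with the more positive charge on C5 at the transition state.

One comparison remains for the board. Beside the barriers we opened with, the barrier in electronic energy above the reactant at its lowest located minimum at B3LYP-D3(BJ)/def2-SVP in the gas phase for the 3-(trifluoromethyl)phenyl member, 24.2 kcal/mol, is higher than that for the propanoyl member, 19.7 kcal/mol.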